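`Clc1ccccc1C[S:3][O:5][CH2:9][C:4]#[CH:8]`

What changes in this step, how far and which way is its barrier corrected, and what margin do I keep on a further reaction?

The ring of atoms in which the bonds change holds five atoms at the saddle point, S3, O5, C9, C4 and C8, and you can pick them out of the reaction as drawn: `Clc1ccccc1C[S:3][O:5][CH2:9][C:4]#[CH:8]>>Clc1ccccc1C[S@@:3]([CH:8]=[C:4]=[CH2:9])=[O:5]`.

The step drawn here, read from left to right, is a [2,3]-sigmatropic rearrangement of a propargylic sulfenate to an allenyl sulfoxide.

Take the reactant, `[CH:8]#[C:4][CH2:9][O:5][S:3]Cc1ccccc1Cl`, from the left. A benzene ring of six carbons carries a chlorine on one carbon and a methylene group on the neighbouring carbon, and that methylene carbon is bonded to S3. This sulfur has two neighbours, that carbon and O5, each held by a single bond. O5 is joined by a single bond to C9, another methylene carbon, and C9 is joined to C4. C4 is one end of a triple bond, and C8, at the other end, carries one hydrogen. The five reacting atoms are therefore an open chain in the reactant, with S3 at one end and C8 at the other. The chlorobenzyl part stands outside this chain, and none of its bonds changes in this step.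

Now the changes. C8-S3 is the new bond, joining the two ends of the chain. C9-O5 breaks. The other three bonds of the chain stay in place and change in order: O5-S3 rises to a double bond, C4-C9 rises to a double bond, and C8-C4, drawn triple in the reactant, is drawn double in the product.

What is new in the product, `[CH2:9]=[C:4]=[CH:8][S@@:3](=[O:5])Cc1ccccc1Cl`, is a sulfur with three neighbours, the benzyl carbon, O5 and C8, and a unit of two adjacent double bonds running through C8, C4 and C9. C4 at its centre bears no hydrogen, and C9 is a terminal methylene. The product is drawn with one defined configuration at S3.

Counted from the reactant at its lowest located minimum; in this class one molecule passes through the saddle point; all at B3LYP-D3(BJ)/def2-SVP in the gas phase, the geometries and harmonic frequencies too. Zero-point energy is what a molecule's vibrations keep at absolute zero; a barrier takes in its change from starting point to saddle point. 20.5 kcal/mol in electronic energy, 19.0 kcal/mol with zero-point energy: a correction of -1.5 kcal/mol. 66 reactions counted for the class: a median correction of -1.5 kcal/mol, four in five between -1.8 kcal/mol and -1.3 kcal/mol. A margin of 0.3 kcal/mol around the electronic barrier less 1.5 kcal/mol took in at least four in five of these reactions: keep it for a further reaction. 20.5 kcal/mol less 1.5 kcal/mol leaves 19.0 kcal/mol; computed: 19.0 kcal/mol; the gap, 0.0 kcal/mol, lies inside the margin.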